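`Fc1ccc([C@H:2]2[CH:5]=[CH:6][S:9]2)cc1>>Fc1ccc(/[CH:2]=[CH:5]/[CH:6]=[S:9])cc1`

`Clc1ccccc1[C@@H:2]1[CH:5]=[CH:6][S:9]1>>Clc1ccccc1/[CH:2]=[CH:5]/[CH:6]=[S:9]`

Each of the two reactions drawn here, read from left to right, is a four-electron ring opening of a 2H-thiete.

What stays the same in both reactions is the core: a four-membered ring of three carbons and one sulfur, with one carbon-carbon double bond in it and one aryl ring attached to the saturated ring carbon. In the labels, the ring runs C2, C5, C6, S9 and back to C2, with the double bond at C6-C5 and the aryl ring on C2. The reacting bonds are identical in the two reactions. S9-C2 breaks, which opens the ring, and no new connection between atoms forms. C6-C5 drops to a single bond. C5-C2 rises to a double bond. S9-C6 rises to a double bond. The one thing changed is the aryl ring on C2, an atom that loses its bond to sulfur in this step. In the 4-fluorophenyl member, that ring carries fluorine on the carbon opposite the point of attachment to C2. In the 2-chlorophenyl member, it carries chlorine on the carbon right next to that point of attachment. Each product is an open-chain thioaldehyde, with the aryl ring on C2, C5-C2 drawn as a trans double bond, and S9 doubly bonded to C6 at the end of the chain.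

No lower barrier is named where the two lie within 1.0 kcal/mol; both members' barriers are counted from the reactant at its lowest located minimum; the level B3LYP-D3(BJ)/def2-SVP and the gas phase apply to every barrier here; the geometries come from B3LYP-D3(BJ)/def2-SVP for both kinds of energy, the harmonic frequencies from the same level; for the free energies every molecule counts as an ideal gas at 1 atm and 298.15 K.

In electronic energy, the 4-fluorophenyl member has a barrier of 14.0 kcal/mol and the 2-chlorophenyl member one of 15.2 kcal/mol; the gap is 1.2 kcal/mol, and the lower barrier is the 4-fluorophenyl member's.

In free energy one finds a barrier of 13.5 kcal/mol for the 4-fluorophenyl member and of 14.7 kcal/mol for the 2-chlorophenyl member; between the two lies a gap of 1.2 kcal/mol, the 4-fluorophenyl member being the lower.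

From electronic energy to free energy the 4-fluorophenyl member's barrier moves by -0.5 kcal/mol and the 2-chlorophenyl member's by -0.5 kcal/mol; the gap, the 2-chlorophenyl member's barrier less the 4-fluorophenyl member's, stays at +1.2 kcal/mol: unchanged to the tenth.

For the 114 pairs counted in this class, which 91 reactions make up, a barrier's move has a median size of 1.2 kcal/mol, a gap's move one of 0.2 kcal/mol, and eight of ten gaps move by no more than 0.5 kcal/mol; where the gap is called in electronic energy, in 72 pairs, the order holds in free energy in 69, turns in none and is too close to call in 3; this pair is among those counted.

With a further pair of the class in view, what the gap is in electronic energy serves as the estimate in free energy, and eight of ten stay within 0.5 kcal/mol of that; the barriers themselves move at least twice as far: 1.2 kcal/mol in the median against 0.2 kcal/mol; the 0.5 kcal/mol comes from the spread of the gaps' moves and says nothing of the error of the harmonic treatment.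

With 0.0 kcal/mol, the move of this pair's gap lies within the allowance of 0.5 kcal/mol; and the order stands: the lower barrier is the 4-fluorophenyl member's in electronic energy and in free energy.

How often such an estimate holds was counted on some computed cases of the class; for further cases it may hold less often.

B3LYP-D3(BJ)/def2-SVP puts the electronic barriers too low: on the same geometries ωB97M-V/def2-TZVP gives 21.6 kcal/mol for the 4-fluorophenyl member and 23.0 kcal/mol for the 2-chlorophenyl member.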